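How do I read this step from its structures, and how high is its barrier?

Take the drawing patiently, beginning with what stands on the ring: `C[Si](C)(C)[C:5]1=[CH:10][CH2:3][CH:11]=[CH:2][CH2:8]1>>C[Si](C)(C)[c:5]1[cH:10][cH:3][cH:11][cH:2][cH:8]1.[H][H]`. A trimethylsilyl group sits on C5, and C8 is the ring neighbour of C5. The silyl group therefore stands next to one of the two carbons that give up a hydrogen. C8 bears H8 and one further hydrogen. The other such carbon is C3, which bears H3 and one further hydrogen, and its ring neighbours are C10 and C11.

The step drawn here, read from left to right, is a loss of dihydrogen from a cyclohexa-1,4-diene to an arene.

The reactant is a six-membered carbon ring with two double bonds, C10-C5 and C2-C11. Between these double bonds lie the two saturated ring carbons, C3 and C8, and two ring atoms separate C3 from C8 along either way round the ring. C10, C11 and C2 each carry one hydrogen, and they keep it throughout this step.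

Each saturated carbon gives up one of its two hydrogens. The H3-C3 bond breaks, the C8-H8 bond breaks, and the new bond H3-H8 forms, giving dihydrogen as the second product. Within the ring, the four bonds to C3 and C8 gain double-bond character: C3-C10, C3-C11, C5-C8 and C8-C2. The bond order of C10-C5 and of C2-C11 goes down. The bond from C5 to silicon neither forms nor breaks here, and the three methyl groups on silicon stay as drawn.

What is new in the main product is the benzene ring, in which C3 and C8 each bear one hydrogen and C5 bears the silyl group.

Counted from the reactant at its lowest located minimum: electronic energies, gas phase, geometries from B3LYP-D3(BJ)/def2-SVP throughout. The barrier of this step: 44.7 kcal/mol at B3LYP-D3(BJ)/def2-SVP; 48.0 kcal/mol at ωB97M-V/def2-TZVP; the move, +3.3 kcal/mol. Over 73 steps of the class, computed alike, that change has a median of +3.6 kcal/mol; its middle eight tenths run from +3.2 kcal/mol to +4.0 kcal/mol: this step lies inside that span. What to allow for on a next step of this class computed alike: 0.4 kcal/mol around the barrier at B3LYP-D3(BJ)/def2-SVP with the class's median added, as in eight of ten or more of these steps. For this step the sum is 48.3 kcal/mol and the barrier at ωB97M-V/def2-TZVP 48.0 kcal/mol: 0.3 kcal/mol apart, within the allowance; with nothing added the two barriers lie 3.3 kcal/mol apart; this step is one of the 73 steps counted.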